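I start with the drawing: `c1ccc(C[N+:5](=[CH2:3])[CH-:6]/[CH:9]=[CH:2]\[CH3:1])cc1>>c1ccc(C[N:5]([CH3:3])/[CH:6]=[CH:9]\[CH:2]=[CH2:1])cc1`. N5 carries a benzyl group and two further carbon arms. One arm is C3, a methylene end joined to N5 by a double bond, and N5 bears a positive formal charge. The other arm begins at C6, which bears a negative formal charge. C6 is joined to C9, C9 is double-bonded to C2, and C2 carries C1, a methyl group. H1 sits on C1. On the right of the arrow the former H1 sits on C3, so C3 is now a methyl group on N5. The H1-C1 bond breaks and the H1-C3 bond forms. The product as drawn carries no formal charges. I read the rest of the drawing bond by bond: C1-C2 rises to a double bond, C2-C9 drops to a single bond, C9-C6 rises to a double bond and N5-C3 drops to a single bond. The benzyl group stands on N5 on both sides.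

The step drawn here, read from left to right, is a [1,6] shift of hydrogen from a methyl group, cis to the dipole on the far carbon of the vinyl group, to the methylene end of a vinyl azomethine ylide, giving an N-methyl-1-aminodiene.

I have the saddle point and the minima on both sides optimised at B3LYP-D3(BJ)/def2-SVP, and each other level is a single point on those geometries. Two questions stand open. How high is the barrier at each level? How far does each value lie from the one at the geometry's own level?

Before any number, I fix the convention: unless the sentence names something else, read every energy as electronic energy at B3LYP-D3(BJ)/def2-SVP in the gas phase and every barrier as measured from the reactant at its lowest located minimum. The passage of H1 from C1 to C3 meets a barrier that comes to 5.6 kcal/mol in electronic energy above the reactant at its lowest located minimum at B3LYP-D3(BJ)/def2-SVP in the gas phase. Now the single points, one at a time. The next entry in my notes is a barrier that comes to 5.8 kcal/mol in electronic energy above the reactant at its lowest located minimum at M06-2X/6-31G(d)//B3LYP-D3(BJ)/def2-SVP in the gas phase. Keeping the same structures, I then write down a barrier that comes to 7.3 kcal/mol in electronic energy above the reactant at its lowest located minimum at M06-2X/6-311+G(d,p)//B3LYP-D3(BJ)/def2-SVP in the gas phase. The remaining single point brings a barrier that comes to 4.8 kcal/mol in electronic energy above the reactant at its lowest located minimum at ωB97X-D/def2-SVP//B3LYP-D3(BJ)/def2-SVP in the gas phase.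

Now the product side of the step, in the same order. I start from a reaction energy of -22.7 kcal/mol in electronic energy between the reactant and the product, each at its lowest located minimum at B3LYP-D3(BJ)/def2-SVP in the gas phase. Next I note a reaction energy of -26.6 kcal/mol in electronic energy between the reactant and the product, each at its lowest located minimum at M06-2X/6-31G(d)//B3LYP-D3(BJ)/def2-SVP in the gas phase. Then comes a reaction energy of -25.5 kcal/mol in electronic energy between the reactant and the product, each at its lowest located minimum at M06-2X/6-311+G(d,p)//B3LYP-D3(BJ)/def2-SVP in the gas phase. My last entry here is a reaction energy of -26.4 kcal/mol in electronic energy between the reactant and the product, each at its lowest located minimum at ωB97X-D/def2-SVP//B3LYP-D3(BJ)/def2-SVP in the gas phase.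

Back to the barrier, and to my second question. I set each single point against the geometry's own level, one by one. With B3LYP-D3(BJ)/def2-SVP as the reference, M06-2X/6-31G(d)//B3LYP-D3(BJ)/def2-SVP moves the barrier, counted from the reactant at its lowest located minimum, by no more than 0.2 kcal/mol, in electronic energy in the gas phase: the two values count as about the same. I move to the other basis set. With B3LYP-D3(BJ)/def2-SVP as the reference, M06-2X/6-311+G(d,p)//B3LYP-D3(BJ)/def2-SVP gives a barrier, counted from the reactant at its lowest located minimum, that is 1.7 kcal/mol higher, in electronic energy in the gas phase. One single point remains. With B3LYP-D3(BJ)/def2-SVP as the reference, ωB97X-D/def2-SVP//B3LYP-D3(BJ)/def2-SVP moves the barrier, counted from the reactant at its lowest located minimum, by no more than 0.8 kcal/mol, in electronic energy in the gas phase: the two values count as about the same.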